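The groups around the reacting atoms can be read straight off the drawing: `CC[C+]([CH:2]=[CH2:9])[C:4](C(C)(C)C)=[CH2:7]>>CCC1=[C:4](C(C)(C)C)[CH2:7][CH2:9][CH+:2]1`. As drawn, from left to right, this step is a 4 pi electrocyclic ring closure of a pentadienyl cation.

The reactant is an open-chain cation with five carbons in a row: C9, C2, a middle carbon with no label, C4 and C7. The formal positive charge stands on the middle carbon, which also carries an ethyl group. That carbon is bonded to C2 on one side and to C4 on the other. C2 bears one hydrogen and is double-bonded to C9, a methylene end. C4 bears a tert-butyl group and is double-bonded to C7, the other methylene end. So both ends of the chain are plain methylene carbons, and the substituents stand on the inner carbons: the ethyl group on the middle carbon and the tert-butyl group on C4, with only hydrogen on C2.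

Any chemist sketching this step joins the two ends of the chain. C9-C7 forms, and it is the one new bond between carbons in the step. C9-C2 drops to a single bond, and C4-C7 drops to a single bond. Nothing breaks outright, and neither the ethyl group nor the tert-butyl group changes carbon.

The product holds a five-membered ring made of the five chain carbons, with C7 and C9 now neighbouring methylene groups. Its double bond joins C4 to the carbon with the ethyl group, and the formal positive charge now stands on C2, which keeps its one hydrogen.

Barriers from the reactant at its lowest located minimum, in electronic energy, in the gas phase, on geometries optimised at B3LYP-D3(BJ)/def2-SVP. This step's barrier is 5.3 kcal/mol at B3LYP-D3(BJ)/def2-SVP and 5.0 kcal/mol at ωB97M-V/def2-TZVP: it moves by -0.3 kcal/mol. Eight of ten of the 87 steps of its class computed alike show a move between -4.3 kcal/mol and -0.3 kcal/mol, with a median of -2.1 kcal/mol: this step lies at the upper edge of that span. In eight of ten or more of these steps the class's median, added to the barrier at B3LYP-D3(BJ)/def2-SVP, gave the barrier at ωB97M-V/def2-TZVP to within 2.2 kcal/mol: on a next step of the class computed alike allow for that much. On this step itself 5.3 kcal/mol with the median added gives 3.2 kcal/mol, 1.8 kcal/mol from the 5.0 kcal/mol at ωB97M-V/def2-TZVP: within that allowance; taken as it is, the barrier at B3LYP-D3(BJ)/def2-SVP misses that at ωB97M-V/def2-TZVP by 0.3 kcal/mol; this step is itself among the 87 steps counted.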